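`Br/[CH:7]=[CH:6]/[CH:5]=[CH2:9].O=C(C(F)(F)F)[CH:3]=[CH2:4]>>O=C(C(F)(F)F)[C@@H:3]1[C@@H:7](Br)[CH:6]=[CH:5][CH2:9][CH2:4]1`

`C/[CH:7]=[CH:6]/[CH:5]=[CH2:9].O=C(C(F)(F)F)[CH:3]=[CH2:4]>>C[C@H:7]1[CH:6]=[CH:5][CH2:9][CH2:4][C@@H:3]1C(=O)C(F)(F)F`

Taken from left to right as drawn, the one reaction is a Diels-Alder reaction and so is the other.

Both reactions use the same dienophile, the alkene C4-C3 with a trifluoroacetyl group on C3, and both use a chain of four carbons running C7, C6, C5, C9. Reading the scheme as a synthetic chemist reads it, the left-hand side of each reaction holds two separate molecules: that dienophile and a diene with its double bonds at C6-C7 and C9-C5. The right-hand side of each holds one molecule, a six-membered ring made up of C3, C7, C6, C5, C9 and C4. Two bonds form between the two starting molecules: C9-C4 and C7-C3. The three double bonds of the left-hand side are gone: C9-C5, C6-C7 and C4-C3 each drop to a single bond. C5-C6 rises to a double bond, and that is the ring's one double bond. The changed group is a bromine atom in the bromo member and a methyl group in the methyl member. On both sides of each reaction it sits directly on C7, an atom that gains a new bond. On the right-hand side, that puts it on the ring carbon next to C3, which carries the trifluoroacetyl group.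

Right-hand side less left-hand side, taken between the separate, relaxed molecules of the two sides: that is either member's reaction energy; the level B3LYP-D3(BJ)/def2-SVP and the gas phase are common to the four reaction energies; which member has the lower, that is the more negative, reaction energy is said only for differences above 1.0 kcal/mol; reactants and products keep the structures optimised at B3LYP-D3(BJ)/def2-SVP, where their harmonic frequencies are computed as well; in the free energies the temperature is 298.15 K and each molecule is an ideal gas at 1 atm; where two molecules become one, the free motion of two is traded for vibration in one, and the entropy so lost puts the reaction energy in free energy above the electronic one.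

Taken in electronic energy, the reaction energy is -47.4 kcal/mol in the bromo member's case and -44.6 kcal/mol in the methyl member's; the bromo member's reaction energy is the lower of the two, by 2.8 kcal/mol.

For the reaction energy in free energy the calculation returns -28.0 kcal/mol for the bromo member and -25.1 kcal/mol for the methyl member; the two differ by 2.9 kcal/mol, with the bromo member the lower.

The methyl member's reaction energy less the bromo member's equals the energy of an exchange on paper, in which the methyl member's reaction runs forwards and the bromo member's backwards.

Between electronic energy and free energy the shifts in reaction energy are +19.4 kcal/mol for the bromo member, +19.5 kcal/mol for the methyl member; that takes the difference from +2.8 kcal/mol to +2.9 kcal/mol: a change of 0.1 kcal/mol.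

Within the class (3,577 counted pairs from 3,821 reactions), the median shift of a reaction energy is 18.9 kcal/mol in size, the median change of a difference 0.4 kcal/mol; eight in ten differences change by 0.8 kcal/mol or less; ranking is possible in electronic energy for 2,301 pairs: in free energy the ranking comes out the same in 2,071, opposite in none, too close to call in 230; this pair was itself counted.

On a further pair from this class, take the difference in free energy to be its value in electronic energy: within 0.8 kcal/mol of that value eight times out of ten; of the 2,301 ranked pairs the ranking survives in 2,071; the 0.4 kcal/mol of a difference compares with 18.9 kcal/mol for a reaction energy on its own: at least double; what is measured is the change of the kind of energy, not the error of the harmonic treatment.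

Held against that rule, this pair's difference changes by 0.1 kcal/mol, within the rule's 0.8 kcal/mol; the ranking is the same both times: the bromo member lies lower in electronic energy and in free energy.

How often such an estimate holds was counted on some computed cases of the class; for further cases it may hold less often.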